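Acetyl groups stand on reacting carbons of both molecules in `CC(=O)/[CH:6]=[N+:3](/C)[O-:7].CC(=O)[C:2](C)=[CH2:1]>>CC(=O)[C@@H:6]1[N:3](C)[O:7][C@:2](C)(C(C)=O)[CH2:1]1`. On the left, C6 carries one acetyl group and a hydrogen and is joined by a double bond to N3. N3 bears a methyl group, a formal positive charge and O7, which holds a formal negative charge. In the second molecule, C2 carries a methyl group and the other acetyl group, and a double bond joins it to the methylene end, C1. The step drawn here, read from left to right, is a 1,3-dipolar cycloaddition of a nitrone to an alkene.

Two bonds form, C6-C1 and O7-C2. C6-N3 drops to a single bond, and C1-C2 drops to a single bond. The product `CC(=O)[C@H:6]1[CH2:1][C@@:2](C)(C(C)=O)[O:7][N:3]1C` holds a five-membered ring made of C6, N3, O7, C2 and C1, and each acetyl group now sits on a ring carbon. At the saddle point the reacting atoms form a ring of five atoms, in the exo arrangement, with the acetyl group on the alkene as the reference group. That saddle point and the minima on both sides were optimised at B3LYP-D3(BJ)/def2-SVP. Single points at M06-2X/6-311+G(d,p) and M06-2X/def2-TZVP use those geometries. How high is the barrier at each level, and how far apart do the numbers lie?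

For the energies of this step, unless the sentence names something else, read every energy as electronic energy at B3LYP-D3(BJ)/def2-SVP in the gas phase and every barrier as measured from the separated molecules. The geometry's own level comes first, and the step has a barrier of 6.0 kcal/mol above the separated molecules, in electronic energy at B3LYP-D3(BJ)/def2-SVP in the gas phase. A single point on those geometries gives a barrier of 10.4 kcal/mol above the separated molecules, in electronic energy at M06-2X/6-311+G(d,p)//B3LYP-D3(BJ)/def2-SVP in the gas phase. The next single point gives a barrier of 13.4 kcal/mol above the separated molecules, in electronic energy at M06-2X/def2-TZVP//B3LYP-D3(BJ)/def2-SVP in the gas phase.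

Now the energy of the whole step, from the two molecules on the left to the product. The calculation finds a reaction energy of -26.8 kcal/mol between the separate, relaxed molecules of the two sides, in electronic energy at B3LYP-D3(BJ)/def2-SVP in the gas phase. The first single point gives a reaction energy of -33.1 kcal/mol between the separate, relaxed molecules of the two sides, in electronic energy at M06-2X/6-311+G(d,p)//B3LYP-D3(BJ)/def2-SVP in the gas phase. The second comes to a reaction energy of -30.4 kcal/mol between the separate, relaxed molecules of the two sides, in electronic energy at M06-2X/def2-TZVP//B3LYP-D3(BJ)/def2-SVP in the gas phase.

What separates each single-point barrier from the barrier at the level of the geometry? For the first of the two single points, in electronic energy in the gas phase, the change from B3LYP-D3(BJ)/def2-SVP to M06-2X/6-311+G(d,p)//B3LYP-D3(BJ)/def2-SVP raises the barrier, counted from the separated molecules, by 4.4 kcal/mol. For the second, in electronic energy in the gas phase, the change from B3LYP-D3(BJ)/def2-SVP to M06-2X/def2-TZVP//B3LYP-D3(BJ)/def2-SVP raises the barrier, counted from the separated molecules, by 7.4 kcal/mol.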